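Seen from the structures alone, this case is a six-membered ring on the left and an open chain on the right: `C[C:3]1(C)[CH:4]=[C:7](c2c(F)c(F)c(F)c(F)c2F)[CH:9]=[CH:6][S:8]1>>C[C:3](C)=[CH:4]/[C:7](c1c(F)c(F)c(F)c(F)c1F)=[CH:9]\[CH:6]=[S:8]`. The forecaster thought straight away of a cyclic, delocalized transition state, in which the S8-C3 bond would lengthen while the pi system reorganized. As drawn, from left to right, this step is a six-electron ring opening of a 2H-thiopyran, in which the bond from sulfur to the saturated ring carbon breaks, to an open-chain thiocarbonyl compound with a cis middle double bond.

The ring of the left-hand structure has six atoms, one of them sulfur. S8 is bonded to C3 and to C6. C3 carries two methyl groups and is linked to C4. C4 and C7 share a double bond, as do C9 and C6, and C7 bears the pentafluorophenyl group. S8-C3 breaks. As drawn, C3-C4 rises to a double bond, C7-C9 rises to a double bond and S8-C6 rises to a double bond, while C4-C7 drops to a single bond and C9-C6 drops to a single bond.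

The forecaster reasoned that the two methyl groups on C3 would stabilize developing positive character at that center and lower the barrier. The same groups should let S8-C3 stretch less far before the transition state. The forecaster judged that the pentafluorophenyl group would stabilize ring and open chain to a similar extent, leaving a small net effect on the barrier. The forecaster argued that sulfur forms long, weak bonds and that the new carbon-sulfur double bond would be weak, so the opening should be endothermic. The forecaster expected a barrier below that of a purely carbon ring, since a carbon-sulfur single bond should be easier to stretch. The endothermic direction should move the breaking bond somewhat toward the product side in length. The forecaster concluded that the transition state would still be central in character. The forecaster inferred a single value for the barrier and a single S8-C3 distance from these considerations.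

The breaking bond comes first. Along the path the calculation gives an S8-C3 distance of 1.86 Å at the reactant end of the path and an S8-C3 distance of 2.65 Å at the transition state. The forecast of 2.35 Å for S8-C3 was 0.30 Å too short.

Next comes the energy of the step. Barriers are counted from the minimum at the reactant end of the path; unless something else is named they are given in electronic energy, in the gas phase, at ωB97M-V/def2-TZVP//B3LYP-D3(BJ)/def2-SVP. For the opening the calculation arrives at a barrier in electronic energy above the minimum at the reactant end of the path at ωB97M-V/def2-TZVP//B3LYP-D3(BJ)/def2-SVP in the gas phase that comes to 31.7 kcal/mol. The blind forecast of 30.0 kcal/mol for the barrier in electronic energy above the minimum at the reactant end of the path at ωB97M-V/def2-TZVP//B3LYP-D3(BJ)/def2-SVP in the gas phase was 1.7 kcal/mol too low, which counts as a hit. The step as a whole comes with a 24.8 kcal/mol reaction energy in electronic energy between the minima at the two ends of the path at ωB97M-V/def2-TZVP//B3LYP-D3(BJ)/def2-SVP in the gas phase. The path runs in two stages through a single transition state, with no minimum between them.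

What remains is the look of the saddle point, and for that the bonds are needed. The bond orders are of Wiberg's kind, in the IAO basis and the charges are IAO charges, at B3LYP-D3(BJ)/def2-SVP. The two bonds at sulfur appear with an S8-C3 bond order of 0.26 at the transition state and an S8-C6 bond order of 1.57. The bonds that end up double in the carbon chain have a C3-C4 bond order of 1.47 and a C7-C9 bond order of 1.41. Those that end up single have a C4-C7 bond order of 1.31 and a C9-C6 bond order of 1.37. S8-C3 stands at 74% of its change in bond order. The blind forecast that the transition state would be central does not hold: this is a late transition state.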